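The reaction as drawn places a methyl group, a pyridine ring and a trifluoromethyl group next to the reacting atoms: `C[C:7](=[O:9])[C:1](c1ccncc1)=[C:2]=[O:4].FC(F)(F)[CH:8]=[O:5]>>C[C:7]1=[C:1](c2ccncc2)[C:2](=[O:4])[O:5][C@H:8](C(F)(F)F)[O:9]1`. As drawn, from left to right, this step is a [4+2] cycloaddition of an alpha-oxoketene with a carbonyl compound to a 1,3-dioxin-4-one.

In the oxoketene, C1 is double-bonded to C2 and C2 is double-bonded to O4, which makes C2 the central carbon of the ketene unit. C1 bears the pyridine ring, joined through the ring carbon opposite the ring nitrogen, and it also bears the acetyl group, whose carbonyl carbon is C7 and whose oxygen is O9. C7 carries the methyl group. The chain O9, C7, C1, C2 holds two double bonds, one at each end, joined by the single bond C7-C1. The other molecule is trifluoroacetaldehyde: its carbonyl carbon C8 bears one hydrogen and the trifluoromethyl group, and its carbonyl oxygen is O5. Two bonds form, and each joins one molecule to the other: O9-C8 links the acetyl oxygen to the aldehyde carbon, and C2-O5 links the ketene carbon to the aldehyde oxygen. O9-C7 drops to a single bond, C1-C2 drops to a single bond, C8-O5 drops to a single bond, and C7-C1 rises to a double bond. The new ring of the product is six-membered and holds C7, C1, C2, O5, C8 and O9. In it C2 is a carbonyl carbon bearing O4 and O5, C8 is a stereocentre between the two ring oxygens, and the ring double bond joins C7, with its methyl group, to C1, with its pyridine ring.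

On geometries from B3LYP-D3(BJ)/def2-SVP throughout: electronic energies in the gas phase, with barriers from the complex of the two partners. From the separated molecules this step's barrier at M06-2X/def2-TZVP reads 6.6 kcal/mol; they first bind to a complex 5.6 kcal/mol below them, and from that complex the barriers here are counted. This step's barrier reads 12.2 kcal/mol at M06-2X/def2-TZVP and 10.7 kcal/mol at ωB97M-V/def2-TZVP, a move by -1.5 kcal/mol. The 248 steps of its class computed alike show -1.1 kcal/mol in the median for that change, eight of ten between -1.5 kcal/mol and -0.7 kcal/mol: this step lies at the lower edge of that span. The barrier at M06-2X/def2-TZVP with the class's median added came within 0.4 kcal/mol of the barrier at ωB97M-V/def2-TZVP in eight of ten or more of these steps: allow for as much on a next step of the class. On this step itself 12.2 kcal/mol with the median added gives 11.1 kcal/mol, 0.4 kcal/mol from the 10.7 kcal/mol at ωB97M-V/def2-TZVP: within that allowance; taken as it is, the barrier at M06-2X/def2-TZVP misses that at ωB97M-V/def2-TZVP by 1.5 kcal/mol; this step is itself among the 248 steps counted.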